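`C=C[N:9]=[N+:3]=[N-:7].N#CC[C:1]1=[CH:2]CCCC1`

The ring of five reacting atoms at the saddle point, N9, N3, N7, C1 and C2, belongs to the step `C=C[N:9]=[N+:3]=[N-:7].N#CC[C:1]1=[CH:2]CCCC1>>C=C[N:9]1[N:3]=[N:7][C@:1]2(CC#N)CCCC[C@H:2]12`. As drawn, from left to right, this step is a 1,3-dipolar cycloaddition of an azide to an alkene.

Read from the drawing, the azide contributes its chain of three nitrogens, N9, N3 and N7, with N9 carrying the ethenyl group. The alkene contributes C1 and C2 of its six-membered carbocycle; C1 bears the cyanomethyl group and C2 a hydrogen. Two bonds form, N9-C2 and N7-C1, and C2-C1 drops to a single bond, as does N9-N3. The ethenyl and cyano groups are drawn alike on both sides. The saddle point and the minima on both sides were optimised at B3LYP-D3(BJ)/def2-SVP, and every other level in this discussion is a single point on those structures. Two questions stay open here. How high does the saddle point stand above the separated molecules at each level? And how far apart do the levels lie for this one saddle point?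

The level is B3LYP-D3(BJ)/def2-SVP in the gas phase, the energies are given in electronic energy and a barrier is counted from the separated molecules, unless something else is named. The calculation assigns the step a 15.1 kcal/mol barrier at B3LYP-D3(BJ)/def2-SVP in the gas phase, in electronic energy, above the separated molecules. A single point with another basis set gives a 14.0 kcal/mol barrier at B3LYP-D3(BJ)/6-31G(d)//B3LYP-D3(BJ)/def2-SVP in the gas phase, in electronic energy, above the separated molecules. A single point at the remaining level, with another functional and another basis set, yields a 20.9 kcal/mol barrier at M06-2X/6-311+G(d,p)//B3LYP-D3(BJ)/def2-SVP in the gas phase, in electronic energy, above the separated molecules.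

Now the reaction energies, in the same order of levels. The step as drawn comes with a -30.5 kcal/mol reaction energy at B3LYP-D3(BJ)/def2-SVP in the gas phase, in electronic energy, between the separate, relaxed molecules of the two sides. The single point with the other basis set comes to a -31.7 kcal/mol reaction energy at B3LYP-D3(BJ)/6-31G(d)//B3LYP-D3(BJ)/def2-SVP in the gas phase, in electronic energy, between the separate, relaxed molecules of the two sides. The remaining single point brings a -34.2 kcal/mol reaction energy at M06-2X/6-311+G(d,p)//B3LYP-D3(BJ)/def2-SVP in the gas phase, in electronic energy, between the separate, relaxed molecules of the two sides.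

What separates each single point from the level of the geometry is the last matter. In the same order, the opening shift concerns the basis set alone: in electronic energy in the gas phase, the change from B3LYP-D3(BJ)/def2-SVP to B3LYP-D3(BJ)/6-31G(d)//B3LYP-D3(BJ)/def2-SVP lowers the barrier, counted from the separated molecules, by 1.1 kcal/mol. The second concerns functional and basis set: in electronic energy in the gas phase, the change from B3LYP-D3(BJ)/def2-SVP to M06-2X/6-311+G(d,p)//B3LYP-D3(BJ)/def2-SVP raises the barrier, counted from the separated molecules, by 5.8 kcal/mol.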